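Bonds to make, bonds to break: you find them by the atom labels in `N[C:2](C(=O)O)([C-:6]=[NH2+:1])[CH3:5]>>N/[C:2](C(=O)O)=[C:6](\[NH2:1])[CH3:5]`. Sorted by what happens to the bonds, this step stands with steps that start from one molecule, from a public data set, recomputed at one level, in which likewise a carbon-carbon bond forms, a carbon-carbon bond breaks, a carbon-carbon single bond becomes a double bond and a carbon-nitrogen double bond becomes a single bond. The class takes in which changing bonds share an atom and leaves out all else in a structure; in size the members go up to 9 non-hydrogen atoms.

Which bonds are made and broken here? C5-C6 forms and C5-C2 breaks: the methyl carbon C5 changes its partner from C2 to C6. What sits on these atoms in the reactant, `N[C:2](C(=O)O)([C-:6]=[NH2+:1])[CH3:5]`? C2 is a saturated carbon with four neighbours: the methyl carbon C5, an amino group, a carboxylic acid group and C6. C6 has two neighbours, C2 and N1, bears no hydrogen and carries a formal negative charge. N1 bears two hydrogens and a formal positive charge, and a double bond joins it to C6. And the other two bonds? C6-N1 drops to a single bond, and C6-C2 rises to a double bond. Three of the four labelled atoms form a ring at the saddle point, and the other labelled atom lies outside it. What is new in the product, `[CH3:5]/[C:6]([NH2:1])=[C:2](/N)C(=O)O`? The formal charges are gone, C2 keeps its amino group and its carboxylic acid group on the new double bond, and C6 now bears the methyl group and N1 as a neutral amino group.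

One level throughout, B3LYP-D3(BJ)/def2-SVP, geometries and harmonic frequencies included; 298.15 K, an ideal gas at 1 atm; in this class one molecule passes through the saddle point; each barrier is taken from the minimum at the reactant end of the path. Three terms lead from the electronic barrier to the free energy of activation: zero-point energy, thermal enthalpy, and minus the temperature times the entropy, each as a change. This step's barrier: 36.8 kcal/mol in electronic energy, 34.3 kcal/mol in free energy; the correction is -2.5 kcal/mol. By itself the entropy term is -0.2 kcal/mol: on one molecule's way to the saddle point, translation and nearly all rotation stay as they were. Over 114 counted steps of the class: a median correction of -1.3 kcal/mol, -2.2 kcal/mol to -0.5 kcal/mol for four in five; this step's correction lies under that range. On a further step of the class take 1.3 kcal/mol off the electronic barrier and keep a margin of 0.9 kcal/mol: that held in at least four of five counted steps. The rule's answer for this step is 35.5 kcal/mol, the calculated barrier 34.3 kcal/mol; they part by 1.2 kcal/mol: outside the margin.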